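In the ring of `[cH:8]1[cH:1][n:7][n:10][cH:5][n:6]1`, C1 carries a hydrogen and stands between C8 and N7, while C5 carries a hydrogen and stands between N10 and N6. In `C[Si](C)(C)/[CH:3]=[CH:9]/C`, C3 bears the trimethylsilyl group and C9 bears the methyl group. The whole step is drawn as `[cH:8]1[cH:1][n:7][n:10][cH:5][n:6]1.C[Si](C)(C)/[CH:3]=[CH:9]/C>>C[Si](C)(C)[C@H:3]1[C@H:1]2[CH:8]=[N:6][C@H:5]([N:10]=[N:7]2)[C@@H:9]1C`. C1-C3 forms and C5-C9 forms, and the new bonds bridge the ring across C1 and C5. C3-C9 drops to a single bond. The step drawn here, read from left to right, is a Diels-Alder reaction of an azine with an alkene.

What has to be known before anyone quotes "the barrier" of this step? Which kind of energy is meant, and from which zero is it counted? How far does the number move with each choice? The level is ωB97M-V/def2-TZVP//B3LYP-D3(BJ)/def2-SVP in the gas phase and the energies are given in electronic energy, unless something else is named; a barrier is counted from the separated molecules. The saddle point comes with a barrier of 18.5 kcal/mol in electronic energy above the separated molecules at ωB97M-V/def2-TZVP//B3LYP-D3(BJ)/def2-SVP in the gas phase.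

What becomes of that number once the molecules vibrate? Here the saddle point carries a barrier of 20.5 kcal/mol in electronic energy with zero-point energy above the separated molecules at ωB97M-V/def2-TZVP//B3LYP-D3(BJ)/def2-SVP in the gas phase. And with the thermal terms? The next entry is a barrier of 19.5 kcal/mol in enthalpy above the separated molecules at ωB97M-V/def2-TZVP//B3LYP-D3(BJ)/def2-SVP in the gas phase. What remains for the sceptic to ask for is the free energy, and the calculation has a barrier of 34.8 kcal/mol in free energy (harmonic, 1 atm) above the separated molecules at ωB97M-V/def2-TZVP//B3LYP-D3(BJ)/def2-SVP in the gas phase. The treatment of low modes after Grimme gives each vibration an entropy between that of a harmonic oscillator and that of a free rotor, nearer the rotor the softer the vibration, and leaves zero-point energy and enthalpy harmonic. With that treatment the saddle point carries a barrier of 35.0 kcal/mol in free energy (low modes after Grimme, 1 atm) above the separated molecules at ωB97M-V/def2-TZVP//B3LYP-D3(BJ)/def2-SVP in the gas phase. Does the standard state count as well? For the other standard state the calculation has a barrier of 32.9 kcal/mol in free energy (harmonic, 1 M) above the separated molecules at ωB97M-V/def2-TZVP//B3LYP-D3(BJ)/def2-SVP in the gas phase, and beside it stands a barrier of 33.1 kcal/mol in free energy (low modes after Grimme, 1 M) above the separated molecules at ωB97M-V/def2-TZVP//B3LYP-D3(BJ)/def2-SVP in the gas phase.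

One question remains: counted from where? The two partners also form a complex, and that minimum is a zero of its own. From it the calculation has a barrier of 23.2 kcal/mol in electronic energy above the complex of the two partners at ωB97M-V/def2-TZVP//B3LYP-D3(BJ)/def2-SVP in the gas phase. Beside it stands a barrier of 28.2 kcal/mol in free energy (harmonic, 1 atm) above the complex of the two partners at ωB97M-V/def2-TZVP//B3LYP-D3(BJ)/def2-SVP in the gas phase. How far apart do the two zeros lie? Counted from the complex of the two partners the barrier in electronic energy at B3LYP-D3(BJ)/def2-SVP in the gas phase is 7.5 kcal/mol higher than counted from the separated molecules. Keep basis-set superposition in mind: with a double-zeta basis, partners that sit close use each other's basis functions, so the complex and the saddle point both come out a few kcal/mol too low relative to the separated molecules.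

Where does the step lead? The path has a reaction energy in electronic energy between the minima at the two ends of the path at B3LYP-D3(BJ)/def2-SVP in the gas phase that comes to -8.2 kcal/mol. The step has a reaction energy in electronic energy between the minima at the two ends of the path at ωB97M-V/def2-TZVP//B3LYP-D3(BJ)/def2-SVP in the gas phase that comes to -14.0 kcal/mol.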